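`N#Cc1cccc([C:2]2=[CH:1][CH:9]=[CH:10][CH2:8][S:4](=O)(=O)[CH2:6]2)c1`

Start from the drawing and trust nothing else. S4 carries two oxygens and is bonded to two methylene carbons, C6 and C8. C6 stands next to C2, which bears the aryl ring with its cyano group. C8 stands next to C10, which bears a hydrogen and no aryl ring. The drawn ring has seven members. The whole step as drawn is `N#Cc1cccc([C:2]2=[CH:1][CH:9]=[CH:10][CH2:8][S:4](=O)(=O)[CH2:6]2)c1>>N#Cc1cccc([C:2](/[CH:1]=[CH:9]\[CH:10]=[CH2:8])=[CH2:6])c1.O=[S:4]=O`. Two bonds break, C8-S4 and C6-S4, and S4 leaves with its two oxygens. C2-C6, C9-C1 and C8-C10 each rise to a double bond, while C1-C2 and C10-C9 drop to a single bond. The step drawn here, read from left to right, is a cheletropic loss of sulfur dioxide from a 2,7-dihydrothiepine 1,1-dioxide to a hexa-1,3,5-triene whose middle double bond is cis along the chain.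

What might one expect from these structures alone? The forecaster reasoned that moderate heating should be enough for this loss. It argued that radical or anion character building up at C6 should be stabilised by the aryl-bearing C2 and by the cyano group, which is probably mistaken beyond an inductive effect: C2 is the middle carbon of the allyl unit, so that character does not spread into the aryl ring or its meta cyano group. To the forecaster, C8 would have only the plain diene behind it, but that is mistaken: the diene carries the conjugated aryl ring at its far end, C2. The forecaster expected C6-S4 to lengthen ahead of C8-S4. The forecaster expected a concerted path with a single transition state and no intermediate. It reasoned that the release of a stable small molecule should keep the transition state from lying very late. It pictured the carbon-sulfur bonds stretched and the new double bonds partly formed. The forecaster expected the transition state to be central.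

Now the calculation. Barriers are counted from the minimum at the reactant end of the path; unless something else is named they are given in electronic energy, in the gas phase, at B3LYP-D3(BJ)/def2-SVP. Bond orders are Wiberg bond orders in the IAO basis.

Where does the transition state lie? The transition state lies at 50% of the stretch of the path in which the bonds change. What still holds S4 to C8 and C6 at that point? At 50% of the stretch of the path in which the bonds change the electronic energy at B3LYP-D3(BJ)/def2-SVP in the gas phase is 21.3 kcal/mol above the minimum at the reactant end of the path, with C8-S4 at 2.56 Å (bond order 0.18), C6-S4 at 2.22 Å (0.36). Which of the two bonds at S4 has moved on there? At the transition state, C8-S4 is further along than C6-S4. Where is each bond half changed? C8-S4 is half changed at 33% of the stretch of the path in which the bonds change, and C6-S4 is half changed at 48% of that stretch. As for the sequence, the blind forecast that C6-S4 would change before C8-S4 along the path has the numbers leaning against it: they put C8-S4 ahead, though not by enough on every measure for a firm call.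

How high is the barrier? The calculation gives a barrier of 38.2 kcal/mol in electronic energy above the minimum at the reactant end of the path at ωB97M-V/def2-TZVP//B3LYP-D3(BJ)/def2-SVP in the gas phase. The path's own value is a barrier of 21.3 kcal/mol in electronic energy above the minimum at the reactant end of the path at B3LYP-D3(BJ)/def2-SVP in the gas phase. The blind forecast of 28.0 kcal/mol for the barrier in electronic energy above the minimum at the reactant end of the path at B3LYP-D3(BJ)/def2-SVP in the gas phase lies 6.7 kcal/mol over the calculated value.

How many stages does the path have? The blind forecast that the path would run in one stage holds: the path runs in one stage. And the position of the transition state? The blind forecast that the transition state would be central does not hold: judged by how far the bond changes have come at the transition state, 65% on average (under 40% early, over 60% late), the transition state is late; the per cent of the stretch says where it lies on the way, which is another measure.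

What is left of C8-S4 and C6-S4 down the path? At 97% of the stretch of the path in which the bonds change the electronic energy at B3LYP-D3(BJ)/def2-SVP in the gas phase is 16.7 kcal/mol above the minimum at the reactant end of the path, with C8-S4 at 2.99 Å (bond order 0.03), C6-S4 at 2.70 Å (0.10). At 97% of that stretch the path is not yet at its end: the energy there lies 4.4 kcal/mol above the minimum at the product end of the path. The calculation finds a 12.3 kcal/mol reaction energy in electronic energy between the minima at the two ends of the path at B3LYP-D3(BJ)/def2-SVP in the gas phase. B3LYP-D3(BJ)/def2-SVP puts this step's reaction energy too low: on the same geometries ωB97M-V/def2-TZVP gives +22.0 kcal/mol.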